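Two groups flank the reacting atoms in `O=[N+]([O-])c1ccc([N:9]=[N+:6]=[N-:5])cc1.CO[C:4]#[CH:7]>>CO[c:4]1[n:5][n:6][n:9](-c2ccc([N+](=O)[O-])cc2)[cH:7]1`: a para-nitrophenyl ring on N9 of the azide and a methoxy group on C4 of the alkyne. The step drawn here, read from left to right, is a 1,3-dipolar cycloaddition of an azide to an alkyne. The azide `[N-:5]=[N+:6]=[N:9]c1ccc([N+](=O)[O-])cc1` is a chain of three nitrogen atoms, N9, N6 and N5, drawn with a formal positive charge on the central N6 and a formal negative charge on the terminal N5. N9, the inner end of the chain, is bonded to a benzene ring, and a nitro group stands on the ring carbon para to it. The alkyne `[CH:7]#[C:4]OC`, methoxyacetylene, has two unlike carbon atoms: C4 carries the oxygen of the methoxy group, whereas C7 carries a hydrogen atom. Two bonds form, N9-C7 at the aryl-bearing end of the chain and N5-C4 at the methoxy-bearing end of the alkyne. Together they close a new five-membered ring, a triazole, in the product `CO[c:4]1[cH:7][n:9](-c2ccc([N+](=O)[O-])cc2)[n:6][n:5]1`. In that ring C4 bears the methoxy oxygen and N5, C7 bears its hydrogen and N9, and N9 bears the aryl group. The carbon-carbon triple bond of the alkyne is no longer triple, and the formal charges of the azide chain are gone.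

Counted from the complex of the two partners: electronic energies, gas phase, geometries from B3LYP-D3(BJ)/def2-SVP throughout. The barrier of this step: 19.9 kcal/mol at B3LYP-D3(BJ)/def2-SVP; 22.4 kcal/mol at B3LYP-D3(BJ)/def2-TZVP; the move, +2.5 kcal/mol. The median move among 93 steps of its class computed alike is +1.9 kcal/mol; the middle eight tenths reach from +1.3 kcal/mol to +2.4 kcal/mol: this step lies over the upper end of that span. For a next step computed alike expect the barrier at B3LYP-D3(BJ)/def2-TZVP within 0.6 kcal/mol of its barrier at B3LYP-D3(BJ)/def2-SVP plus the class's median: eight of ten or more of the steps counted came within the allowance. If nothing is added, this step's barrier at B3LYP-D3(BJ)/def2-SVP is 2.5 kcal/mol off the one at B3LYP-D3(BJ)/def2-TZVP; adding the median gives 21.8 kcal/mol and leaves 0.6 kcal/mol: within the allowance; the allowance is the longer of the span's two sides from the median, so a step beyond the end nearer the median can still lie within the allowance. The 93 steps counted do not include this step.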